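`Fc1cccc(/[N:1]=[CH:3]/[CH:2]=[CH:9]\[CH3:4])c1`

Let us begin with what is drawn on the board. N1 carries an aryl ring with a fluorine meta to the nitrogen, and N1 is double-bonded to C3. C3 joins C2, C2 is double-bonded to C9, and C9 bears the methyl carbon C4, which holds H4. Across the double bond between C2 and C9, C4 stands cis to C3.

We write the step out: `Fc1cccc(/[N:1]=[CH:3]/[CH:2]=[CH:9]\[CH3:4])c1>>Fc1cccc([NH:1]/[CH:3]=[CH:2]\[CH:9]=[CH2:4])c1`. H4-N1 forms and H4-C4 breaks, while in the drawing C3-N1 drops to a single bond, C2-C3 rises to a double bond, C9-C2 drops to a single bond and C4-C9 rises to a double bond. As drawn, from left to right, this step is a [1,5] sigmatropic shift of hydrogen from a methyl group, cis to the imine carbon and facing the lone pair of nitrogen, to the nitrogen of a 1-azadiene, giving a dienamine.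

What would we expect from these structures alone? One would expect the path to pass through one transition state with no intermediate on it. The forecaster reasoned that H4 would be shared between C4 and N1 at that transition state, and that neither bond change would clearly lead. The forecaster expected the step to be close to thermoneutral, and it reasoned that the transition state should be central. The forecaster reasoned that a methyl hydrogen would have to be pried loose, and it expected the nitrogen to give only partial relief from that cost.

Now to the calculation and its conventions. Here the level is B3LYP-D3(BJ)/def2-SVP in the gas phase, energies are told in electronic energy and a barrier is measured from the minimum at the reactant end of the path, save where something else is named. The bond orders are of Wiberg's kind, in the IAO basis.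

We watch H4 and its two neighbours, N1 and C4. The point at 5% of the stretch of the path in which the bonds change has an electronic energy at B3LYP-D3(BJ)/def2-SVP in the gas phase of 9.4 kcal/mol above the minimum at the reactant end of the path, with 1.89 Å for H4-N1 (bond order 0.06), 1.10 Å for H4-C4 (0.88). Where does the transition state lie? The transition state lies at 43% of the stretch of the path in which the bonds change. How far have the two bonds moved there? The blind forecast that the transition state would be central holds: at the transition state the two forming and breaking bonds stand, on average, at 50% of their change in bond order; under 40% counts as early and over 60% as late, so it is central; the per cent of the stretch measures something else, the place on the way. And do H4-C4 and H4-N1 change in step? At the transition state, H4-C4 and H4-N1 are about equally far along. Taken bond by bond, H4-N1 reaches half of its change at 44% of the stretch of the path in which the bonds change, and H4-C4 reaches half of its change at 42% of that stretch. As to the sequence, the blind forecast that the two bonds would change together along the path is left without a verdict here. And the profile as a whole? The forecast that the path would run in one stage holds: the path runs in one stage.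

How high is the climb to the transition state? The calculation arrives at a barrier that comes to 29.0 kcal/mol above the minimum at the reactant end of the path, in electronic energy at ωB97M-V/def2-TZVP//B3LYP-D3(BJ)/def2-SVP in the gas phase. Beside it stands a barrier that comes to 24.9 kcal/mol above the minimum at the reactant end of the path, in electronic energy at B3LYP-D3(BJ)/def2-SVP in the gas phase. The blind forecast of 34.0 kcal/mol for the barrier in electronic energy above the minimum at the reactant end of the path at B3LYP-D3(BJ)/def2-SVP in the gas phase lies 9.1 kcal/mol over the calculated value.

Then we look again at H4, N1 and C4. The point at 74% of the stretch of the path in which the bonds change has an electronic energy at B3LYP-D3(BJ)/def2-SVP in the gas phase of 11.5 kcal/mol above the minimum at the reactant end of the path, with 1.03 Å for H4-N1 (bond order 0.79), 1.78 Å for H4-C4 (0.09). The point at 74% of that stretch is not the path's end: its energy stands 11.5 kcal/mol above the minimum at the product end of the path. The calculation reports a 0.0 kcal/mol reaction energy between the minima at the two ends of the path, in electronic energy at B3LYP-D3(BJ)/def2-SVP in the gas phase.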